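The case under discussion is the single step `[O:3]([C:1]([CH3:4])(C)C)[C:6](=[O:8])N1C[C@@H]([C@@H](O)[C@]1(c1cccc(OC)c1)CO)O>>[O:3]=[C:6]([OH:8])N1[C@@](CO)([C@H](O)[C@H](C1)O)c1cccc(OC)c1.[C:1](C)(C)=[CH2:4]`. The molecule on the left contains a five-membered ring with one nitrogen, and that nitrogen carries the carbamate group. C6, the carbamate carbon, is bonded to the ring nitrogen, to O8 as its carbonyl oxygen and to O3 as its singly bonded oxygen. O3 bears C1, a carbon with two methyl groups and a third methyl carbon, C4, and H4 is one of the hydrogens on C4. In the drawn connectivity, C4, C1, O3 and C6 separate H4 from O8.

In kind, the step is a loss of isobutene from a tert-butyl carbamate.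

Three bonds are marked as changing outright: O8-H4 forms, O3-C1 breaks and C4-H4 breaks. Between the two sides of the arrow, C6-O8 becomes single, C6-O3 turns into a double bond and C1-C4 rises to a double bond. On the right stand isobutene and a carbamate group with O8 as a hydroxyl oxygen.

What does the transition state look like? How long are the bonds that form and break there, and what bond orders do they carry?

The bonds that break have, in the calculation, an O3-C1 distance of 1.47 Å at the reactant end and a C4-H4 distance of 1.09 Å at the path's reactant end. The computed saddle point then has 1.40 Å for O8-H4 and 2.19 Å for O3-C1 and 1.25 Å for C4-H4 in the transition state. The new hydroxyl group has O8-H4 at 0.98 Å in the path's last minimum.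

Here, the bond orders are Wiberg values, taken from GFN2-xTB. The three bonds marked as changing outright carry an O8-H4 bond order of 0.28 at the saddle, an O3-C1 bond order of 0.19 and a C4-H4 bond order of 0.54. Around C6 and between C1 and C4, the same structure has a C6-O8 bond order of 1.34, a C6-O3 bond order of 1.38 and a C1-C4 bond order of 1.36.

How high is the barrier, and where do the products lie?

For the energies, barriers start from the minimum at the start of the path, as gas-phase free energy (298 K, 1 atm, low modes after Grimme).

The coordinates and energies were taken from OrbMol v2, which is a neural network potential. The potential aims to copy ωB97M-V/def2-TZVPD. A small network taught on like steps at the potential's target DFT level adjusted the electronic energies and left the geometries unchanged.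

The computation returns a 33.6 kcal/mol barrier. The barrier belongs to a single starting conformer.

Beside it stands an energy change of 6.4 kcal/mol from the first minimum to the last, with the products still together as one complex. The drawing leaves out a hydrogen bond from a hydroxyl hydrogen to O3, present at all three points. Thermal terms come from the potential without the correction.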